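Question: how high is the barrier of the step `C[C:3]1=[N:8][C:2](C)(C)[C:6](C)=[N:7]1>>C[C:3]([N:8]=[C:2](C)C)=[N+:7]=[C-:6]C`, and how much does that number differ from level to level?

In the reactant, C2 carries two methyl groups, while C3 and C6 carry one methyl group each; N7 and N8 carry none. C2 is bonded to C6 and N8, and N7 stands between C3 and C6. The reactant is a ring of five atoms. In the product the ring is open: C2-C6 breaks, C2-N8 rises to a double bond, C3-N8 drops to a single bond and C3-N7 rises to a double bond. The product is an open chain with a formal positive charge on N7 and a formal negative charge on C6.

The saddle point between these two minima was found at B3LYP-D3(BJ)/def2-SVP, and the two other levels, M06-2X/def2-TZVP and ωB97M-V/def2-TZVP, are single points on those same geometries. Two things are open. What does going from the geometry's own level to each of the other two do to the barrier? And what barrier stands at each level?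

For all that follows, the level is B3LYP-D3(BJ)/def2-SVP in the gas phase and the energies are given in electronic energy, unless something else is named; a barrier is counted from the minimum at the reactant end of the path. For the first of the two other levels, in electronic energy in the gas phase, the change from B3LYP-D3(BJ)/def2-SVP to M06-2X/def2-TZVP//B3LYP-D3(BJ)/def2-SVP raises the barrier, counted from the minimum at the reactant end of the path, by 7.9 kcal/mol. For the second, in electronic energy in the gas phase, the change from B3LYP-D3(BJ)/def2-SVP to ωB97M-V/def2-TZVP//B3LYP-D3(BJ)/def2-SVP raises the barrier, counted from the minimum at the reactant end of the path, by 9.6 kcal/mol.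

With the shifts stated, the barriers themselves come next. On the geometries optimised at B3LYP-D3(BJ)/def2-SVP, the saddle point's and those of the minima on both sides, the barrier in electronic energy above the minimum at the reactant end of the path in the gas phase comes to 59.2 kcal/mol at B3LYP-D3(BJ)/def2-SVP, 67.1 kcal/mol at M06-2X/def2-TZVP and 68.8 kcal/mol at ωB97M-V/def2-TZVP.

What energy separates the two ends of the path? Between the ring and the open chain, the calculation arrives at a reaction energy of 49.4 kcal/mol in electronic energy between the minima at the two ends of the path at B3LYP-D3(BJ)/def2-SVP in the gas phase. The same pair of minima has a reaction energy of 56.1 kcal/mol in electronic energy between the minima at the two ends of the path at M06-2X/def2-TZVP//B3LYP-D3(BJ)/def2-SVP in the gas phase. The last single point on them brings a reaction energy of 60.3 kcal/mol in electronic energy between the minima at the two ends of the path at ωB97M-V/def2-TZVP//B3LYP-D3(BJ)/def2-SVP in the gas phase.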